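In `O=[C:8]1[CH2:4][C:1](c2ccccc2Cl)=[C:7](C(F)(F)F)[CH2:6][O:9]1>>O=[C:8]=[O:9].FC(F)(F)[C:7]([C:1](c1ccccc1Cl)=[CH2:4])=[CH2:6]`, C4-C8 breaks and C6-O9 breaks. No bond forms between atoms that were unbonded on the left; what is made on the right is new double-bond order along the skeleton already present.

As drawn, from left to right, this step is a retro-hetero-Diels-Alder loss of carbon dioxide from a 3,6-dihydro-2-pyranone to a diene.

What is the molecule on the left? It is a cyclic ester with a six-membered ring. Going round the ring from the carbonyl carbon C8, one meets the methylene carbon C4, then C1, then C7, then the methylene carbon C6, then the ring oxygen O9, which closes back onto C8. C8 also carries the carbonyl oxygen outside the ring, and the one double bond inside the ring joins C1 and C7.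

What do the reacting atoms bear? C1 carries an ortho-chlorophenyl group and C7 a trifluoromethyl group, so the two substituents stand on the neighbouring carbons of the ring double bond. The chlorine stands on the aryl carbon next to the one bound to C1. C4 and C6 carry two hydrogens each and no other substituent. C4 is bound to the carbonyl carbon of the ester, and C6 to its ring oxygen.

What becomes of the ring? It comes apart into two molecules. C8 and O9 depart with the carbonyl oxygen as carbon dioxide: O9-C8 rises to a double bond, and C8 ends with two double bonds to oxygen. The remaining four ring carbons stay joined as a chain and make up the diene. C4-C1 rises to a double bond, C7-C6 rises to a double bond, and C1-C7 drops to a single bond. C4 and C6 are the methylene ends of the diene, and C1 and C7 are its inner carbons, which keep the ortho-chlorophenyl and trifluoromethyl groups.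

How many bonds does this touch? Six bonds change in all: two break, three gain double-bond character and one drops to a single bond. No formal charge appears on either side of the drawing.

Where on the path from the cyclic ester to the two products does the saddle point of this step lie?

Energies are electronic, at B3LYP-D3(BJ)/def2-SVP in the gas phase, counted from the minimum at the reactant end of the path; how far a bond has come means the share made of its change in Wiberg bond order between the path's two ends. The barrier comes to 40.6 kcal/mol, the reaction energy to -1.6 kcal/mol. The saddle point has C4-C8 at 1.78 Å (bond order 0.60) and C6-O9 at 2.15 Å (bond order 0.29).

53%: so far, on the mean, the two breaking bonds have come at the saddle point; over 409 steps of the class, computed alike, the median is 53%, and the middle eight tenths run from 50% to 56%: this step lies inside that span. Halved at the median of their reaction energies, -0.4 kcal/mol, these steps show a median of 53% at the saddle points of the half with the lower reaction energies and of 54% in the other half: within a point of each other: in this class the two halves do not part; this step is of the half with the lower reaction energies. Three classes, computed alike and ordered by their median reaction energies, each with that median and, behind it, the median of how far the bonds have come at its saddle points: 145 steps of the kind a 1,3-dipolar cycloaddition of an azide to an alkyne: -66.6 kcal/mol, 22%; 94 steps of the kind a six-electron ring closure of a dienylketene to a cyclohexa-2,4-dienone: -28.2 kcal/mol, 28%; this step's own class, 409 steps: -0.4 kcal/mol, 53%. Of every 100 steps of this step's class 0 have the bond in C4-C8's place further along at the saddle point, 100 the one in C6-O9's place, and in 0 the two are level or no call can be made; in this step C6-O9 is the further along. On a next step of this step's class allow for 3 points to either side of the class's median: eight of ten or more of its steps lie within that.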